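Bonds to make, starting from `[CH:9]#[N+:1][CH2-:4]` and `O=[N+]([O-])[C:2]1=[CH:8]CCC1`: C9 and C4, the two ends of the open chain, each have to bond to one of the ring alkene carbons, C2 and C8. Two bonds form on each path and none breaks. C2-C8 drops to a single bond, and C9-N1 drops from a triple to a double bond.

Reading the partners as drawn: N1 stands between C9 and C4, with a formal plus charge on N1 and a formal minus charge on C4. C9 holds one hydrogen and C4 holds two. In the five-membered ring, C2 carries the nitro group and C8 carries a hydrogen, so the two alkene carbons are distinct and the pairing of chain ends with ring carbons can go two ways.

Path 1 is `[CH:9]#[N+:1][CH2-:4].O=[N+]([O-])[C:2]1=[CH:8]CCC1>>O=[N+]([O-])[C@@:2]12CCC[C@@H:8]1[CH2:4][N:1]=[CH:9]2`. Here C9-C2 and C4-C8 form, which gives `O=[N+]([O-])[C@:2]12[CH:9]=[N:1][CH2:4][C@H:8]1CCC2`. The nitro-bearing C2 is then bonded to C9, the carbon with the double bond to N1, and C8 is bonded to the methylene C4.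

Path 2 is `[CH:9]#[N+:1][CH2-:4].O=[N+]([O-])[C:2]1=[CH:8]CCC1>>O=[N+]([O-])[C@@:2]12CCC[C@@H:8]1[CH:9]=[N:1][CH2:4]2`. Here C9-C8 and C4-C2 form, which gives `O=[N+]([O-])[C@@:2]12CCC[C@@H:8]1[CH:9]=[N:1][CH2:4]2`. The pairing is swapped: the nitro-bearing C2 is bonded to the methylene C4, and C8 is bonded to C9.

Each product is two five-membered rings sharing one bond, so the skeleton alone does not separate the two paths. Open questions to keep in front of me: what barrier does each pairing have, and what reaction energy? What do the two transition states look like?

Transition states next, one path at a time. The bond orders are of Wiberg's kind, in the IAO basis, at B3LYP-D3(BJ)/def2-SVP. How far have the new bonds come on path 1? Here C9-C2 has made 18% of its change in bond order at the transition state of path 1, and C4-C8 has made 26% of its change in bond order. On average the two forming bonds stand at 22% of their change in bond order.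

Same question for the swapped pairing on path 2. Here C9-C8 has made 27% of its change in bond order at the transition state of path 2, and C4-C2 has made 13% of its change in bond order. On average the two forming bonds stand at 20% of their change in bond order.

Now the heights of the two paths. The level is ωB97M-V/def2-TZVP//B3LYP-D3(BJ)/def2-SVP in the gas phase, the energies are given in electronic energy and a barrier is counted from the separated molecules, unless something else is named. Setting the two paths side by side, from path 2 to path 1 the barrier in electronic energy above the separated molecules at ωB97M-V/def2-TZVP//B3LYP-D3(BJ)/def2-SVP in the gas phase goes up by 1.9 kcal/mol, from 0.3 kcal/mol to 2.2 kcal/mol. On these numbers, path 2 is favoured over path 1, of the paths computed.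

What sets the two transition states apart? Start with where each one stands along its path: the transition state is early in both paths. Putting the mean progress of the two paths next to each other, the mean share of their change in bond order that the two forming bonds have made at the transition state of path 2, 20%, and that at the transition state of path 1, 22%, are about the same.

How evenly do the two new bonds grow on each path? The synchronicity at the transition state of path 1, 0.82, is larger than that at the transition state of path 2, 0.64.

And the two products, each against the separated starting molecules? The reaction energy in electronic energy between the separate, relaxed molecules of the two sides at ωB97M-V/def2-TZVP//B3LYP-D3(BJ)/def2-SVP in the gas phase on path 2, -79.2 kcal/mol, is lower than that on path 1, -77.4 kcal/mol.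

I also want the pair of barriers from the geometry stage in these notes. The barrier in electronic energy above the separated molecules at B3LYP-D3(BJ)/def2-SVP in the gas phase on path 1, -1.0 kcal/mol, is higher than that on path 2, -3.3 kcal/mol.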